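The forecaster thought at once of a swap: it pictured the two nitrogen groups trading places over an unchanged carbon-carbon bond, each nitrogen bridging both carbons in one four-centre arrangement.

Let us put the drawing on the board ourselves. The reactant is `C[N:1](C)[C:8](C)(N)[CH:7](N)[NH2:2]` and the product is `C[N:1](C)[CH:7](N)[C:8](C)(N)[NH2:2]`. In the reactant N1, the dimethylamino nitrogen, is bonded to C8, and C8 also bears a methyl group and an amino group. N2 is an amino nitrogen on C7, and C7 bears one hydrogen and a second amino group. Between the two drawings C8-N1 breaks and C7-N2 breaks. In their place C7-N1 forms and C8-N2 forms. The four reacting atoms make a ring of four at the transition state.

Now the reasoning from the structures alone. The forecaster reasoned that such a bridged arrangement should be costly, since two carbon-nitrogen bonds would be weakened at once. It reasoned that the bridging nitrogens would have to span two centres with their lone pairs while the carbons took on cationic character. The forecaster argued that the amino and methyl groups on the two carbons should stabilise that character, and that amino groups should be good bridging partners. The barrier was therefore expected to come down from what an unassisted exchange would cost. On the energy balance, the forecaster thought that the two sides would lie close together, with the product expected to be the more stable one. From that the forecaster concluded that the transition state should be central. For N2 it expected the breaking bond to C7 and the forming bond to C8 to be stretched to like lengths, with the forming one expected to be the longer.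

We turn to the geometry at the saddle point, where the calculation gives 2.40 Å for C8-N2 and 2.03 Å for C7-N1 and 2.46 Å for C8-N1 and 2.05 Å for C7-N2 at the transition state. For the bookkeeping of the bonds we need a convention: bond orders are Wiberg bond orders in the IAO basis and charges are IAO charges, at B3LYP-D3(BJ)/def2-SVP on the data set's geometries. On the two bonds at C8: C8-N1 has made 88% of its change in bond order at the transition state, and C8-N2 has made 16% of its change in bond order. On the two bonds at C7: C7-N2 has made 64% of its change in bond order, and C7-N1 has made 36% of its change in bond order. Over the whole ring, the four forming and breaking bonds have made 51% of their change in bond order on average. The calculation also gives a synchronicity of 0.68 at the transition state. The charges there come out as 0.26 e on C8 at the transition state and -0.75 e on N2.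

Next we ask how high the saddle point stands, and for that we fix the convention: what follows is electronic energy at B3LYP-D3/TZVP in the gas phase wherever nothing else is named, with each barrier counted from the reactant as the data set optimised it on its own. The energies are the RGD1 data set's own, at B3LYP-D3/TZVP; the set assigned the saddle point to this reaction with a trained classifier and reports no path followed from it at a DFT level; bond orders and charges are ours, at B3LYP-D3(BJ)/def2-SVP on the data set's geometries. For the forward direction the calculation gives a barrier in electronic energy at B3LYP-D3/TZVP in the gas phase (above the reactant as the data set optimised it on its own) that comes to 78.5 kcal/mol. Between the two sides it gives a reaction energy in electronic energy at B3LYP-D3/TZVP in the gas phase (between the molecules of the two sides, each as the data set optimised it on its own) that comes to -3.4 kcal/mol. For the way back it gives an 81.9 kcal/mol reverse barrier in electronic energy at B3LYP-D3/TZVP in the gas phase (above the product as the data set optimised it on its own).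

Now we go item by item. On the place of the transition state: the blind forecast that the transition state would be central holds: the saddle point is central. On the breaking bond of N2: the blind forecast of 2.05 Å for C7-N2 at the transition state was exactly right, which counts as a hit. On the forming bond of N2: the forecast of 2.12 Å for C8-N2 was 0.28 Å too short. On the barrier: the blind forecast of 42.0 kcal/mol for the barrier in electronic energy at B3LYP-D3/TZVP in the gas phase (above the reactant as the data set optimised it on its own) was 36.5 kcal/mol too low.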